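Two bonds have to be made in `Clc1ccccc1[C:6]([CH:7]=[C:3]=[O:9])=[O:5].C1C[C:8](=[O:2])C1>>Clc1ccccc1[C:6]1=[CH:7][C:3](=[O:9])[O:2][C:8]2(CCC2)[O:5]1`: O5-C8 and C3-O2. Nothing is severed outright; the remaining changes are shifts of bond order inside the frameworks of the two molecules. On the left stands `[O:9]=[C:3]=[CH:7][C:6](=[O:5])c1ccccc1Cl`, which carries a ketene unit. Its central carbon is C3, double-bonded to both C7 and O9. C7 bears one hydrogen and is joined by a single bond to C6, a ketone carbon double-bonded to O5 and attached to the ortho-chlorophenyl group. The atoms O5, C6, C7 and C3 thus make a conjugated chain, with an oxygen at one end and the central ketene carbon at the other. The second molecule, `[O:2]=[C:8]1CCC1`, is cyclobutanone, a four-membered ring with one carbonyl group. In it C8 is the carbonyl carbon and O2 the carbonyl oxygen. Its three methylene carbons undergo no change as drawn. The two ends of the chain meet the two atoms of that carbonyl group: O5 attaches to C8, and C3 attaches to O2. That closes a ring. The product `[O:9]=[C:3]1[CH:7]=[C:6](c2ccccc2Cl)[O:5][C:8]2(CCC2)[O:2]1` has a six-membered ring holding two oxygens, joined in spiro fashion to the four-membered carbocycle. Around the new ring run C6, C7, C3, O2, C8 and O5. To reach that structure, C8-O2 drops to a single bond, and O5-C6 drops to a single bond. C7-C3 drops to a single bond as well, while C6-C7 rises to a double bond. How high is the barrier to this ring closure?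

Energies are electronic, at B3LYP-D3(BJ)/def2-SVP; the barrier is counted from the complex of the two partners; each number in a solvent rests on single points at the gas-phase geometries and is set against the gas phase; 0.5 kcal/mol or less counts as about the same. The calculation gives the step a barrier of 7.3 kcal/mol in the gas phase. C8 is the spiro carbon of `[O:9]=[C:3]1[CH:7]=[C:6](c2ccccc2Cl)[O:5][C:8]2(CCC2)[O:2]1`, shared by both of its rings. With the conductor-like model, acetonitrile raises the barrier by 0.9 kcal/mol; toluene raises it by 0.5 kcal/mol: the second counts as about the same as in the gas phase. With SMD, acetonitrile raises the barrier by 0.1 kcal/mol; toluene lowers it by 0.2 kcal/mol: both count as about the same as in the gas phase. The two continuum models part most for acetonitrile: SMD gives a barrier 0.8 kcal/mol lower than the conductor-like model. The ortho-chlorophenyl group remains on C6 as drawn on both sides. By charge is meant the IAO charge. The labelled atoms are the ketene carbons C3 and C7, the ketone carbon C6, the carbonyl carbon C8 of cyclobutanone, and the oxygens O2, O5 and O9; at them O5-C8 and C3-O2 form, C6-C7 rises to a double bond, and O5-C6, C7-C3 and C8-O2 each drop to a single bond. Signs aside, the labelled atoms bear about as much charge at the transition state as at the reactant end of the path. Of every 100 steps computed alike whose labelled atoms bear about as much charge, signs aside, at the transition state, acetonitrile in the conductor-like model lowers the barrier in 47, leaves it about the same in 35 and raises it in 18: this step is one of the 18 with the higher barrier; in SMD acetonitrile leaves this step's barrier about the same.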